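Bonds to sort out in `Br[C:2]#[CH:3].C[S:5][OH:1]>>C[S@:5](/[CH:3]=[CH:2]/Br)=[O:1]`: C3-S5 and C2-H1 have to form, O1-H1 has to break. The step drawn here, read from left to right, is a syn addition of a sulfenic acid to an alkyne over five centres, giving the vinyl sulfoxide. The alkyne is a terminal one: C2 carries bromine, C3 carries a hydrogen, and a triple bond joins the two carbons. The sulfenic acid has S5 bonded to a methyl group and to O1, and O1 holds H1. Worth keeping straight: the bromine-bearing carbon takes the hydrogen from oxygen, and the other alkyne carbon takes sulfur. New in the product: C2-C3 is drawn as a double bond, with S5 and bromine trans across it, and S5, bearing the methyl group and C3, is now drawn double to O1. Both barriers are electronic energies in the gas phase, counted from the separated molecules, on geometries from B3LYP-D3(BJ)/def2-SVP. This step's barrier is 11.2 kcal/mol at B3LYP/def2-SVP and 6.2 kcal/mol at B3LYP-D3(BJ)/def2-SVP: it moves by -5.0 kcal/mol. In its class the 338 steps computed alike have a median move of -6.4 kcal/mol; eight of ten of those steps lie between -9.1 kcal/mol and -5.1 kcal/mol: this step lies over the upper end of that span. The B3LYP-D3(BJ)/def2-SVP barrier of a next step computed alike is estimated from its B3LYP/def2-SVP barrier by adding the class's median, and 2.7 kcal/mol is the allowance: eight of ten or more of the counted steps lay inside. With nothing added this step's barriers at B3LYP/def2-SVP and at B3LYP-D3(BJ)/def2-SVP lie 5.0 kcal/mol apart; the class's median added gives a sum of 4.8 kcal/mol, 1.4 kcal/mol away: within the allowance; that allowance is the span's longer side from the median: a step can lie beyond the end nearer the median and within the allowance. The 338 steps counted include this step.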